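`[N-:9]=[N+:8]=[O:5].C[C:7]#[C:3]c1ccccc1F`

Start with the alkyne: C7 carries a methyl group, and C3 carries a phenyl ring with a fluorine on the ring carbon next to the point of attachment. The other partner is a chain of three atoms, N9, N8 and O5, with no substituent on it. The step as drawn is `[N-:9]=[N+:8]=[O:5].C[C:7]#[C:3]c1ccccc1F>>C[c:7]1[n:9][n:8][o:5][c:3]1-c1ccccc1F`. The step drawn here, read from left to right, is a 1,3-dipolar cycloaddition of nitrous oxide to an alkyne. O5-C3 forms at the aryl-bearing carbon and N9-C7 forms at the methyl-bearing carbon. The product has a five-membered ring.

The forecaster reasoned that this chain is a reluctant dipole. It expected the frontier orbitals of the two partners to sit far apart, whichever way the electrons flow. The forecaster judged that neither alkyne substituent is a strong activating group. It expected the climb of an unactivated dipole meeting an unactivated alkyne, raised somewhat by the substitution on both carbons. For the overall change, the forecaster reasoned that two pi bonds become two new single bonds, which should pay off strongly. It expected the weak nitrogen-oxygen bond of the product to give some of that back, so the step should run clearly downhill, though by less than a sturdier ring would.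

To put a height on the climb, one convention comes in. Unless something else is named, barriers are counted from the separated molecules and given in electronic energy, in the gas phase, at ωB97M-V/def2-TZVP//B3LYP-D3(BJ)/def2-SVP. The calculation places the saddle point at a 30.3 kcal/mol barrier in electronic energy above the separated molecules at ωB97M-V/def2-TZVP//B3LYP-D3(BJ)/def2-SVP in the gas phase. The blind forecast of 28.0 kcal/mol for the barrier in electronic energy above the separated molecules at ωB97M-V/def2-TZVP//B3LYP-D3(BJ)/def2-SVP in the gas phase lies 2.3 kcal/mol under the calculated value.

The same saddle point can be quoted in other kinds of energy. Zero-point motion brings a 30.8 kcal/mol barrier in electronic energy with zero-point energy above the separated molecules at ωB97M-V/def2-TZVP//B3LYP-D3(BJ)/def2-SVP in the gas phase. Next comes a 30.2 kcal/mol barrier in enthalpy above the separated molecules at ωB97M-V/def2-TZVP//B3LYP-D3(BJ)/def2-SVP in the gas phase. The step to free energy brings a 41.2 kcal/mol barrier in free energy (harmonic, 1 atm) above the separated molecules at ωB97M-V/def2-TZVP//B3LYP-D3(BJ)/def2-SVP in the gas phase. A change of treatment for the soft vibrations leads to a 41.8 kcal/mol barrier in free energy (low modes after Grimme, 1 atm) above the separated molecules at ωB97M-V/def2-TZVP//B3LYP-D3(BJ)/def2-SVP in the gas phase. The standard state fixes the concentration at which each molecule is counted, and for a dissolved species that is a set number of moles per litre. That reference brings a 39.3 kcal/mol barrier in free energy (harmonic, 1 M) above the separated molecules at ωB97M-V/def2-TZVP//B3LYP-D3(BJ)/def2-SVP in the gas phase. The other treatment of the soft vibrations then gives a 39.9 kcal/mol barrier in free energy (low modes after Grimme, 1 M) above the separated molecules at ωB97M-V/def2-TZVP//B3LYP-D3(BJ)/def2-SVP in the gas phase.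

The method is the next thing to vary, with the structures left as they are. One set of structures, the saddle point and the minima on both sides as optimised at B3LYP-D3(BJ)/def2-SVP, gives a barrier in electronic energy above the separated molecules in the gas phase of 24.8 kcal/mol at B3LYP-D3(BJ)/def2-SVP, 33.9 kcal/mol at M06-2X/def2-TZVP, 27.7 kcal/mol at PBE0-D3(BJ)/def2-TZVP and 30.3 kcal/mol at ωB97M-V/def2-TZVP. Set against the geometry's own level, going from B3LYP-D3(BJ)/def2-SVP to M06-2X/def2-TZVP//B3LYP-D3(BJ)/def2-SVP, in electronic energy in the gas phase, raises the barrier, counted from the separated molecules, by 9.1 kcal/mol. In the same way, going from B3LYP-D3(BJ)/def2-SVP to PBE0-D3(BJ)/def2-TZVP//B3LYP-D3(BJ)/def2-SVP, in electronic energy in the gas phase, raises the barrier, counted from the separated molecules, by 2.9 kcal/mol.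

That leaves where the step leads. The path ends on a reaction energy that comes to -39.3 kcal/mol in electronic energy between the minima at the two ends of the path at ωB97M-V/def2-TZVP//B3LYP-D3(BJ)/def2-SVP in the gas phase. The geometry's own level returns a reaction energy that comes to -36.1 kcal/mol in electronic energy between the minima at the two ends of the path at B3LYP-D3(BJ)/def2-SVP in the gas phase. The two sides show a reaction energy that comes to -44.3 kcal/mol in electronic energy between the separate, relaxed molecules of the two sides at ωB97M-V/def2-TZVP//B3LYP-D3(BJ)/def2-SVP in the gas phase. The blind forecast of -26.0 kcal/mol for the reaction energy in electronic energy between the separate, relaxed molecules of the two sides at ωB97M-V/def2-TZVP//B3LYP-D3(BJ)/def2-SVP in the gas phase lies 18.3 kcal/mol over the calculated value.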